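`C[Si](C)(C)C[n:7]1[n:1][c:9](C)[o:2][c:6]1=O>>C[Si](C)(C)C[N-:7][N+:1]#[C:9]C.O=[C:6]=[O:2]`

`C[c:9]1[n:1][n:7](-c2ccccc2Cl)[c:6](=O)[o:2]1>>C[C:9]#[N+:1][N-:7]c1ccccc1Cl.O=[C:6]=[O:2]`

Taken from left to right as drawn, the one reaction is a loss of carbon dioxide from a 1,3,4-oxadiazol-2(3H)-one to a nitrile imine and so is the other.

One group separates the two structures: the (trimethylsilyl)methyl member carries a (trimethylsilyl)methyl group on N7, and the 2-chlorophenyl member carries a 2-chlorophenyl group there. The rest of the drawing I can read for both at once. On the left-hand side stands one molecule, a ring of five atoms running N7, N1, C9, O2, C6, with a carbonyl oxygen on C6. On the right-hand side stand two molecules: an open chain of C9, N1 and N7, and carbon dioxide. Two ring bonds are gone, C9-O2 and N7-C6, so the ring falls into those two pieces. C6-O2 rises to a double bond. C9-N1 is drawn as a triple bond on the right-hand side, with a positive formal charge on N1 and a negative one on N7. The changed group sits directly on N7 on both sides: on the left-hand side on a ring atom at one end of the broken N7-C6 bond, on the right-hand side on the negative end of the chain. In the (trimethylsilyl)methyl member a methylene carbon makes that attachment and bears the silicon. In the 2-chlorophenyl member a ring carbon makes it, and the chlorine stands on the neighbouring ring carbon.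

The same structures, those optimised at B3LYP-D3(BJ)/def2-SVP, are used at both levels; both reaction energies are defined alike: the difference between the separate, relaxed molecules of the two sides, with the left-hand side subtracted; a difference of 1.0 kcal/mol or less is too close to call; above that, the lower reaction energy is the more negative or less positive one; only the level changes; the reaction energies stay electronic and in the gas phase.

The (trimethylsilyl)methyl member has a reaction energy of 50.4 kcal/mol at B3LYP-D3(BJ)/def2-SVP, the 2-chlorophenyl member one of 40.8 kcal/mol, so that the 2-chlorophenyl member lies 9.6 kcal/mol lower.

The (trimethylsilyl)methyl member's reaction energy at ωB97M-V/def2-TZVP amounts to 54.5 kcal/mol, the 2-chlorophenyl member's to 46.0 kcal/mol; the difference comes to 8.5 kcal/mol, and the lower value belongs to the 2-chlorophenyl member.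

The difference, the 2-chlorophenyl member's reaction energy less the (trimethylsilyl)methyl member's, is what a formal exchange would cost or give: the 2-chlorophenyl member's reaction forwards together with the (trimethylsilyl)methyl member's backwards.

Between B3LYP-D3(BJ)/def2-SVP and ωB97M-V/def2-TZVP the shifts in reaction energy are +4.1 kcal/mol for the (trimethylsilyl)methyl member, +5.2 kcal/mol for the 2-chlorophenyl member; the difference reads -9.6 kcal/mol at B3LYP-D3(BJ)/def2-SVP and -8.5 kcal/mol at ωB97M-V/def2-TZVP and so changes by 1.1 kcal/mol.

In this class, where 86 pairs of 41 reactions are counted, signs aside, the median is 4.2 kcal/mol for a reaction energy's shift and 0.2 kcal/mol for a difference's change, and 0.6 kcal/mol bounds the change in eight pairs out of ten; of 49 pairs with a lower member at B3LYP-D3(BJ)/def2-SVP, that member is still the lower at ωB97M-V/def2-TZVP in 49, the other one in none, and the call is too close in none; this pair is part of that count.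

If a further pair from the class is to be judged, no correction is applied: the difference at B3LYP-D3(BJ)/def2-SVP is taken over at ωB97M-V/def2-TZVP, and eight times out of ten that misses by 0.6 kcal/mol or less; the lower member stays the lower in 49 of 49 pairs that can be ranked; the 0.2 kcal/mol of a difference compares with 4.2 kcal/mol for a reaction energy on its own: at least double; agreement between the two settings is counted; the accuracy of either level is a separate matter.

This pair's own difference changes by 1.1 kcal/mol between the two settings, outside the rule's 0.6 kcal/mol; the ranking is the same both times: the 2-chlorophenyl member lies lower at B3LYP-D3(BJ)/def2-SVP and at ωB97M-V/def2-TZVP.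

How often such an estimate holds was counted on some computed cases of the class; for further cases it may hold less often.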